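A: Start from the drawn structures. The methyl member is `C[C:3](/[CH:7]=[CH:4]\N)=[C:2](/C)N`, the hydrogen member `C/[C:2](N)=[CH:3]\[CH:7]=[CH:4]/N`. Each is a chain of four carbons, C2, C3, C7 and C4. C2 bears an amino group and a methyl group, and C4 bears an amino group.

B: And the ring?

A: C2-C4 forms and closes a ring of four carbons, giving `C[C:3]1=[CH:7][C@@H:4](N)[C@@:2]1(C)N` and `C[C@@:2]1(N)[CH:3]=[CH:7][C@@H:4]1N`. In the drawing C2-C3 drops to a single bond, C3-C7 rises to a double bond, and C7-C4 drops to a single bond.

B: Where does the one change sit?

A: On C3, which carries either a methyl group or a hydrogen. C3 takes no part in the new bond itself. It is the neighbour of C2, one of the two atoms that become joined.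

B: What would one make of that without any numbers?

A: The forecaster saw two pulls. It reasoned that a methyl group on C3 should steady the starting double bond and might get in the way as C2 becomes quaternary. It reasoned also that the methyl group and the amino group on C2 would press on each other in the reactant, and that this should ease as C2 pyramidalizes. The forecaster thought the methyl group would support the emerging double bond in the ring as well. It expected the second set of effects to outweigh the first. The forecaster expected the methyl member to have the slightly lower barrier, and it expected only a small gap.

B: Conventions, please.

A: For the energies, what follows is electronic energy at ωB97M-V/def2-TZVP on geometries from B3LYP-D3(BJ)/def2-SVP in the gas phase wherever nothing else is named, with each barrier counted from the minimum at the reactant end of the path. On the direction, the blind forecast that the methyl member would have the lower barrier holds: the barrier in electronic energy above the minimum at the reactant end of the path at ωB97M-V/def2-TZVP//B3LYP-D3(BJ)/def2-SVP in the gas phase for the methyl member, 47.7 kcal/mol, is lower than that for the hydrogen member, 49.3 kcal/mol.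

B: How wide is the gap?

A: In the calculation, the barrier in electronic energy above the minimum at the reactant end of the path at ωB97M-V/def2-TZVP//B3LYP-D3(BJ)/def2-SVP in the gas phase of the methyl member lies 1.6 kcal/mol below that of the hydrogen member. The blind forecast of 1.5 kcal/mol for the gap by which the methyl member would lie below the other, both barriers taken in electronic energy above the minimum at the reactant end of the path at ωB97M-V/def2-TZVP//B3LYP-D3(BJ)/def2-SVP in the gas phase, came out 0.1 kcal/mol too small, which counts as a hit.

B: Now the transition states. Which bond do you ask about?

A: C2-C4, the one next to the changed group. A note on terms: bond orders are Wiberg bond orders in the IAO basis, at B3LYP-D3(BJ)/def2-SVP. For that bond, the share of its change in bond order that C2-C4 has made at the transition state of the hydrogen member, 45%, and that at the transition state of the methyl member, 44%, are about the same.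

B: And the place of the saddle point on the path?

A: By the computed structures, the transition state is central in both members.

B: Where does each step end?

A: At the product minima, the reaction energy in electronic energy between the minima at the two ends of the path at ωB97M-V/def2-TZVP//B3LYP-D3(BJ)/def2-SVP in the gas phase for the hydrogen member, 15.9 kcal/mol, is higher than that for the methyl member, 11.7 kcal/mol.

B: What do the barriers look like at the level of the geometries?

A: The optimised path shows a barrier for the methyl member of 46.1 kcal/mol in electronic energy above the minimum at the reactant end of the path at B3LYP-D3(BJ)/def2-SVP in the gas phase. Beside it stands a barrier for the hydrogen member of 48.2 kcal/mol in electronic energy above the minimum at the reactant end of the path at B3LYP-D3(BJ)/def2-SVP in the gas phase.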